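`N#CC[C:1]#[N+:7][S-:6].C[C:3](C)=[N:4]C(F)(F)F`

The bonds that have to be made are C1-N4 and S6-C3, and the reaction as drawn is `N#CC[C:1]#[N+:7][S-:6].C[C:3](C)=[N:4]C(F)(F)F>>C[C:3]1(C)[S:6][N:7]=[C:1](CC#N)[N:4]1C(F)(F)F`. Nothing else may be taken for granted, so the drawing comes under inspection atom by atom. In the left-hand partner, C1 carries the cyanomethyl group and is drawn with a triple bond to N7. N7 bears a formal positive charge and is joined to S6, which bears a formal negative charge. In the other partner, C3 carries two methyl groups and is drawn with a double bond to N4, and N4 carries the trifluoromethyl group. On the right of the arrow, C3 is bonded to S6 and to N4, and C1 is bonded to N4 and to N7. N4-C3 drops to a single bond. C1-N7 is drawn triple on the left of the arrow and double on the right of it. S6 and N7 are joined on both sides of the arrow, and the formal charges are gone on the right. The drawn product carries a five-membered ring.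

The step drawn here, read from left to right, is a 1,3-dipolar cycloaddition of a nitrile sulfide to an imine.

A name on a step proves nothing about its path, and the path is what has to be inspected. Two conventions come in here. Barriers are counted from the complex of the two partners; unless something else is named they are given in electronic energy, in the gas phase, at B3LYP-D3(BJ)/def2-SVP. Bond orders are Wiberg bond orders in the IAO basis.

Take C1 and N4, and S6 and C3: where do these atoms stand at the opening of the stretch? 2% into the stretch of the path in which the bonds change, the electronic energy at B3LYP-D3(BJ)/def2-SVP in the gas phase stands at 4.8 kcal/mol above the complex of the two partners; C1-N4 is 2.53 Å long (bond order 0.04), S6-C3 is 3.02 Å long (0.07).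

A sceptic wants the height of the pass next. How high is the saddle point that C1 and C3 have to cross? Computed, the step has a barrier in electronic energy above the complex of the two partners at B3LYP-D3(BJ)/def2-SVP in the gas phase that comes to 10.6 kcal/mol. Beside it stands a barrier in electronic energy above the complex of the two partners at ωB97M-V/def2-TZVP//B3LYP-D3(BJ)/def2-SVP in the gas phase that comes to 13.3 kcal/mol.

Where on the path does that transition state lie? The transition state comes at 35% of the stretch of the path in which the bonds change. How far have the bond changes come there? Judged by how far the bond changes have come at the transition state, 29% on average (under 40% early, over 60% late), the transition state is early; the per cent of the stretch says where it lies on the way, which is another measure. The path has a single stage.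

The remaining check is on C1-N4 and S6-C3. What lengths and bond orders do they have where the stretch runs out? 100% into the stretch of the path in which the bonds change, the electronic energy at B3LYP-D3(BJ)/def2-SVP in the gas phase stands at 23.8 kcal/mol below the complex of the two partners; C1-N4 is 1.45 Å long (bond order 0.98), S6-C3 is 1.91 Å long (0.90). The point at 100% of that stretch is not the path's end: its energy stands 5.4 kcal/mol above the minimum at the product end of the path. The step has a reaction energy of -29.2 kcal/mol in electronic energy between the minima at the two ends of the path at B3LYP-D3(BJ)/def2-SVP in the gas phase.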